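Student: How far does a barrier depend on the level of theory, for instance in this reaction?

Tutor: Let us begin with what is drawn, `C[CH:9]([C-:8]=[NH2+:6])[CH3:5]>>C/[CH:9]=[C:8](\[NH2:6])[CH3:5]`. On the left, C9 carries one hydrogen and two methyl groups, and one of those methyl groups is C5. Next to C9 stands C8, which bears the formal negative charge and has a double bond to N6. N6 carries two hydrogens and the formal positive charge. On the right, C8 holds the methyl group C5 and the amino group, while C9 keeps its hydrogen and its other methyl group. Neither formal charge remains on that side.

Now read off the changes. C5-C9 breaks and C5-C8 forms. C8-N6 drops to a single bond, and C8-C9 rises to a double bond. In short, a methyl group shifts from one carbon to its neighbour. At the saddle point, three of the four labelled atoms form a ring, and C8-N6 lies outside it.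

The saddle point and the minima on both sides were optimised at B3LYP-D3(BJ)/def2-SVP. Every other level here is a single point on those geometries: the structures are held as they are and only the energy is taken anew. There are three such single points. So your question splits in two. How high is the barrier at each level? And how far does each of those numbers lie from the one at the level of the geometry?

For the energies that come now, barriers are counted from the minimum at the reactant end of the path; unless something else is named they are given in electronic energy, in the gas phase, at B3LYP-D3(BJ)/def2-SVP. The methyl shift has a 41.3 kcal/mol barrier in electronic energy above the minimum at the reactant end of the path at B3LYP-D3(BJ)/def2-SVP in the gas phase. The first single point gives a 41.2 kcal/mol barrier in electronic energy above the minimum at the reactant end of the path at B3LYP/def2-SVP//B3LYP-D3(BJ)/def2-SVP in the gas phase. The second gives a 40.6 kcal/mol barrier in electronic energy above the minimum at the reactant end of the path at M06-2X/def2-TZVP//B3LYP-D3(BJ)/def2-SVP in the gas phase. The third gives a 41.8 kcal/mol barrier in electronic energy above the minimum at the reactant end of the path at ωB97M-V/def2-TZVP//B3LYP-D3(BJ)/def2-SVP in the gas phase.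

What about the two ends of the path, the left structure and the right one? For the step as a whole, the calculation has a -37.8 kcal/mol reaction energy in electronic energy between the minima at the two ends of the path at B3LYP-D3(BJ)/def2-SVP in the gas phase. The first single point gives a -38.0 kcal/mol reaction energy in electronic energy between the minima at the two ends of the path at B3LYP/def2-SVP//B3LYP-D3(BJ)/def2-SVP in the gas phase. The second gives a -37.1 kcal/mol reaction energy in electronic energy between the minima at the two ends of the path at M06-2X/def2-TZVP//B3LYP-D3(BJ)/def2-SVP in the gas phase. The third gives a -35.2 kcal/mol reaction energy in electronic energy between the minima at the two ends of the path at ωB97M-V/def2-TZVP//B3LYP-D3(BJ)/def2-SVP in the gas phase.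

That leaves your second question, taken in the same order: how far does each barrier lie from the one at the level of the geometry? In electronic energy in the gas phase, the change from B3LYP-D3(BJ)/def2-SVP to B3LYP/def2-SVP//B3LYP-D3(BJ)/def2-SVP moves the barrier, counted from the minimum at the reactant end of the path, by 0.1 kcal/mol, which counts as about the same. Next, in electronic energy in the gas phase, the change from B3LYP-D3(BJ)/def2-SVP to M06-2X/def2-TZVP//B3LYP-D3(BJ)/def2-SVP moves the barrier, counted from the minimum at the reactant end of the path, by 0.7 kcal/mol, which counts as about the same. Finally, in electronic energy in the gas phase, the change from B3LYP-D3(BJ)/def2-SVP to ωB97M-V/def2-TZVP//B3LYP-D3(BJ)/def2-SVP moves the barrier, counted from the minimum at the reactant end of the path, by 0.5 kcal/mol, which counts as about the same.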